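`Br[C:6]([CH:3]=[CH2:9])=[CH2:2].O=C/[CH:1]=[CH:5]/c1ccco1`

A bromine atom sits on C6, an inner carbon of the four-carbon chain, right next to the methylene end C2. The other methylene end, C9, is joined to C3. On the second molecule, a formyl group sits on C1 and a furan ring on C5, the two carbons of the double bond C1-C5. The reaction as drawn is `Br[C:6]([CH:3]=[CH2:9])=[CH2:2].O=C/[CH:1]=[CH:5]/c1ccco1>>O=C[C@@H:1]1[CH2:9][CH:3]=[C:6](Br)[CH2:2][C@H:5]1c1ccco1`.

Which bonds change? C9-C1 and C2-C5 are the new bonds, so two bonds form and a six-membered ring closes through C1, C9, C3, C6, C2 and C5. C3-C6 rises to a double bond, while C9-C3, C6-C2 and C1-C5 each drop to a single bond. Bromine stays on C6.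

As drawn, from left to right, this step is a Diels-Alder reaction.

Where was the saddle point located? It was optimised at B3LYP-D3(BJ)/def2-SVP, as were the minima on both sides. At the saddle point the reacting atoms form a ring of six atoms, and the transition state is endo.

How high is the barrier at that level? The level here is B3LYP-D3(BJ)/def2-SVP in the gas phase and the kind of energy electronic energy, save where another is named; a barrier is measured from the separated molecules. The calculation gives a barrier of 13.1 kcal/mol at B3LYP-D3(BJ)/def2-SVP in the gas phase, in electronic energy, above the separated molecules.

What do single points on those geometries give for the barrier? The first set yields a barrier of 18.8 kcal/mol at M06-2X/def2-TZVP//B3LYP-D3(BJ)/def2-SVP in the gas phase, in electronic energy, above the separated molecules. The second set comes to a barrier of 20.7 kcal/mol at ωB97X-D/def2-TZVP//B3LYP-D3(BJ)/def2-SVP in the gas phase, in electronic energy, above the separated molecules.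

What energy separates the two sides of the step? The optimisation's own level has a -38.5 kcal/mol reaction energy at B3LYP-D3(BJ)/def2-SVP in the gas phase, in electronic energy, between the separate, relaxed molecules of the two sides. The first set of single points shows a -39.0 kcal/mol reaction energy at M06-2X/def2-TZVP//B3LYP-D3(BJ)/def2-SVP in the gas phase, in electronic energy, between the separate, relaxed molecules of the two sides. The second set shows a -40.7 kcal/mol reaction energy at ωB97X-D/def2-TZVP//B3LYP-D3(BJ)/def2-SVP in the gas phase, in electronic energy, between the separate, relaxed molecules of the two sides.

How far does each barrier from the single points stand from the one at the geometry's own level? Going from B3LYP-D3(BJ)/def2-SVP to M06-2X/def2-TZVP//B3LYP-D3(BJ)/def2-SVP, in electronic energy in the gas phase, raises the barrier, counted from the separated molecules, by 5.7 kcal/mol. Next, going from B3LYP-D3(BJ)/def2-SVP to ωB97X-D/def2-TZVP//B3LYP-D3(BJ)/def2-SVP, in electronic energy in the gas phase, raises the barrier, counted from the separated molecules, by 7.6 kcal/mol.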